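How high is the barrier of the step `C[C@@H:7]1[CH:4]=[C:9](C(F)(F)F)[CH2:2][O:6][C:1]1=O>>C/[CH:7]=[CH:4]\[C:9](C(F)(F)F)=[CH2:2].O=[C:1]=[O:6]`, and how far does that number differ from level to level?

Two bonds have to break, C7-C1 and C2-O6. C7-C4 rises to a double bond, C9-C2 rises to a double bond, and O6-C1 rises to a double bond, while C4-C9 drops to a single bond. The reactant is a six-membered ring of C1, O6, C2, C9, C4 and C7, with the methyl group on C7 and the trifluoromethyl group on C9. C1 leaves with O6 and its carbonyl oxygen as carbon dioxide, and the chain C7, C4, C9, C2 remains as the diene.

The step drawn here, read from left to right, is a retro-hetero-Diels-Alder loss of carbon dioxide from a 3,6-dihydro-2-pyranone to a diene.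

The saddle point and the minima on both sides were optimised at B3LYP-D3(BJ)/def2-SVP, and every other level in this answer is a single point on those geometries. What does it cost to reach the saddle point from the ring, and what separates the two sides of the step? The level is B3LYP-D3(BJ)/def2-SVP in the gas phase and the energies are given in electronic energy, unless something else is named; a barrier is counted from the reactant at its lowest located minimum. The calculation gives a barrier in electronic energy above the reactant at its lowest located minimum at B3LYP-D3(BJ)/def2-SVP in the gas phase that comes to 47.0 kcal/mol. The step also carries a reaction energy of 3.4 kcal/mol in electronic energy between the separate, relaxed molecules of the two sides at B3LYP-D3(BJ)/def2-SVP in the gas phase.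

The first single point changes the basis set alone. On these energies the step meets a barrier in electronic energy above the reactant at its lowest located minimum at B3LYP-D3(BJ)/6-31G(d)//B3LYP-D3(BJ)/def2-SVP in the gas phase that comes to 45.5 kcal/mol. Its two sides stand apart by a reaction energy of 3.9 kcal/mol in electronic energy between the separate, relaxed molecules of the two sides at B3LYP-D3(BJ)/6-31G(d)//B3LYP-D3(BJ)/def2-SVP in the gas phase. Set against B3LYP-D3(BJ)/def2-SVP, B3LYP-D3(BJ)/6-31G(d)//B3LYP-D3(BJ)/def2-SVP lowers the barrier, counted from the reactant at its lowest located minimum, by 1.5 kcal/mol, both in electronic energy in the gas phase.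

What happens when functional and basis set both change? The step at the second single point meets a barrier in electronic energy above the reactant at its lowest located minimum at PBE0-D3(BJ)/def2-TZVP//B3LYP-D3(BJ)/def2-SVP in the gas phase that comes to 49.6 kcal/mol. Its two sides stand apart by a reaction energy of 4.9 kcal/mol in electronic energy between the separate, relaxed molecules of the two sides at PBE0-D3(BJ)/def2-TZVP//B3LYP-D3(BJ)/def2-SVP in the gas phase. Set against B3LYP-D3(BJ)/def2-SVP, PBE0-D3(BJ)/def2-TZVP//B3LYP-D3(BJ)/def2-SVP raises the barrier, counted from the reactant at its lowest located minimum, by 2.6 kcal/mol, both in electronic energy in the gas phase.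

Two single points remain. The same saddle point now comes with a barrier in electronic energy above the reactant at its lowest located minimum at ωB97M-V/def2-TZVP//B3LYP-D3(BJ)/def2-SVP in the gas phase that comes to 52.5 kcal/mol. For the two sides the calculation arrives at a reaction energy of 2.3 kcal/mol in electronic energy between the separate, relaxed molecules of the two sides at ωB97M-V/def2-TZVP//B3LYP-D3(BJ)/def2-SVP in the gas phase. Set against B3LYP-D3(BJ)/def2-SVP, ωB97M-V/def2-TZVP//B3LYP-D3(BJ)/def2-SVP raises the barrier, counted from the reactant at its lowest located minimum, by 5.5 kcal/mol, both in electronic energy in the gas phase.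

One single point is left. Here the step meets a barrier in electronic energy above the reactant at its lowest located minimum at ωB97X-D/def2-SVP//B3LYP-D3(BJ)/def2-SVP in the gas phase that comes to 54.9 kcal/mol. Its two sides stand apart by a reaction energy of 6.7 kcal/mol in electronic energy between the separate, relaxed molecules of the two sides at ωB97X-D/def2-SVP//B3LYP-D3(BJ)/def2-SVP in the gas phase. Set against B3LYP-D3(BJ)/def2-SVP, ωB97X-D/def2-SVP//B3LYP-D3(BJ)/def2-SVP raises the barrier, counted from the reactant at its lowest located minimum, by 7.9 kcal/mol, both in electronic energy in the gas phase.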